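Question: how does the five-membered ring `C[C:2]1=[N:9][C:6](N)=[C:8](C)C1` close to the bicycle `C[C:2]12C[C:8]1(C)[C:6](N)=[N:9]2`, where on the path does the transition state lie, and how high is the barrier?

Begin with the groups on the reacting atoms. C2 carries a methyl group, is doubly bonded to N9 and is joined to the ring methylene. N9 is singly bonded to C6, which bears the amino group. C6 is doubly bonded to C8, and C8 carries the second methyl group and is joined to the same methylene. The four labelled atoms thus make a chain within the ring, and its two ends share one methylene neighbour.

Now the bonds. C2-C8 forms, so C2, C8 and the methylene become a three-membered ring, while C2, N9, C6 and C8 are left as a four-membered ring. C6-C8 drops to a single bond. C6-N9 rises to a double bond. C2-N9 drops to a single bond. In the product the amino group sits on a carbon that is doubly bonded to nitrogen.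

What would one expect from the structures alone? The forecaster reasoned that the two ends of the chain would turn toward each other in a single motion. It thought that no intermediate was plausible, so the path should pass through one saddle point only. The forecaster judged that the product would pay for its two small fused rings, so the step should cost a great deal of energy. It reasoned that the transition state should therefore look like the product. The forecaster held that the methyl and amino groups would shift this picture only slightly, and that the barrier should be large.

Before following the path, two conventions are needed: what follows is electronic energy at B3LYP-D3(BJ)/def2-SVP in the gas phase wherever nothing else is named, with each barrier counted from the minimum at the reactant end of the path, and bond orders are Wiberg bond orders in the IAO basis.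

Where is the top? The calculation places it by the progress of the bonds: the transition state comes at 11% of the stretch of the path in which the bonds change. On that position, the blind forecast that the transition state would be late does not hold: judged by how far the bond changes have come, the transition state is early.

The bond to watch beyond the top is the new one between the two methyl-bearing carbons. According to the calculation, 24% into the stretch of the path in which the bonds change, the electronic energy at B3LYP-D3(BJ)/def2-SVP in the gas phase stands at 61.2 kcal/mol above the minimum at the reactant end of the path; C2-C8 is 1.90 Å long (bond order 0.51).

Next, look at the same pair of atoms close to the product end of the stretch, where the three-membered ring takes its shape. There, 76% into that stretch the energy stands at 50.4 kcal/mol; C2-C8 is 1.62 Å long (bond order 0.82).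

How many stages does this path have? On that count, the blind forecast that the path would run in one stage holds: the path has a single stage.

How high is the climb? For the path itself the calculation gives a barrier of 62.5 kcal/mol in electronic energy above the minimum at the reactant end of the path at B3LYP-D3(BJ)/def2-SVP in the gas phase. A single-point energy on the same geometries gives a barrier of 61.5 kcal/mol in electronic energy above the minimum at the reactant end of the path at ωB97M-V/def2-TZVP//B3LYP-D3(BJ)/def2-SVP in the gas phase. As for the estimate made from the structures, the blind forecast of 65.0 kcal/mol for the barrier in electronic energy above the minimum at the reactant end of the path at B3LYP-D3(BJ)/def2-SVP in the gas phase came out 2.5 kcal/mol too high.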